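Read the groups on the reacting atoms straight off the drawing: `C[C:9](=O)[O:1]/[C:5](C)=[N:6]/c1cccnc1>>C[C:9](=O)[N:6](c1cccnc1)[C:5](C)=[O:1]`. The step drawn here, read from left to right, is a Mumm rearrangement.

On the left stands one molecule with no formal charge on any atom. C9 is the carbon of an acetyl group: it carries a methyl group and a carbonyl oxygen, and its third neighbour is O1. O1 is the bridge of the molecule, singly bonded to C9 on one side and to C5 on the other. C5 carries a second methyl group and is double-bonded to N6. N6 has two neighbours, C5 and a pyridine ring. The ring is joined to N6 through a ring carbon, with one further ring carbon between that point and the ring nitrogen. The ring is drawn the same on both sides of the arrow. C9, O1, C5 and N6 make a chain of four atoms, with C9 at one end and N6 at the other, and C9 and N6 share no bond on the left.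

Four bonds change in the drawing, and no hydrogen changes place. N6-C9 forms, and O1-C9 breaks. C5-O1 rises to a double bond, and C5-N6 drops to a single bond. C9 keeps its methyl group and its carbonyl oxygen. The product is an imide: N6 now bears C9, C5 and the pyridine ring, and C5 bears its methyl group and O1 as a carbonyl oxygen.

Gas phase, electronic energies, barriers from the reactant at its lowest located minimum; the geometries come from B3LYP-D3(BJ)/def2-SVP. The barrier of this step: 17.6 kcal/mol at B3LYP-D3(BJ)/def2-SVP; 20.2 kcal/mol at ωB97M-V/def2-TZVP; the move, +2.6 kcal/mol. In its class, 51 steps computed alike, the same change comes to +1.9 kcal/mol in the median and to between +0.8 kcal/mol and +2.8 kcal/mol in eight of ten: this step lies inside that span. The barrier at B3LYP-D3(BJ)/def2-SVP with the class's median added came within 1.1 kcal/mol of the barrier at ωB97M-V/def2-TZVP in eight of ten or more of these steps: allow for as much on a next step of the class. For this step too the sum came within the allowance: 19.5 kcal/mol, 0.7 kcal/mol from its barrier at ωB97M-V/def2-TZVP; without the median added the miss is 2.6 kcal/mol; this step is one of the 51 steps counted.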